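The cyano member: `C[C:10]#[N+:6][CH-:1][C:7](C#N)=[C:8](C)[CH3:5]>>C/[CH:10]=[N:6]/[CH:1]=[C:7](/C#N)[C:8](C)=[CH2:5]`. The phenoxy member: `C[C:10]#[N+:6][CH-:1][C:7](Oc1ccccc1)=[C:8](C)[CH3:5]>>C/[CH:10]=[N:6]/[CH:1]=[C:7](/Oc1ccccc1)[C:8](C)=[CH2:5]`. Read from left to right, both reactions drawn here are of one class: each is a [1,6] shift of hydrogen from a methyl group, cis to the dipole on the far carbon of the vinyl group, to the nitrile carbon of a C-vinyl nitrile ylide, giving a 2-azatriene.

Both members share one reacting skeleton. Each molecule is an open chain that carries a positive nitrogen, N6, and a negative carbon, C1. C10 bears a methyl group and a triple bond to N6. N6 is bonded to C1, which carries one hydrogen and is joined to C7. C7 has a double bond to C8, and C8 bears two methyl groups. One of these, the methyl carbon C5, supplies the hydrogen H5. In both members the H5-C10 bond forms and the H5-C5 bond breaks. The rest of the chain is redrawn in the same step: C5-C8 rises to a double bond, C7-C1 rises to a double bond, and C8-C7 drops to a single bond.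

The one change is the group on C7: a cyano group in the cyano member, and a phenoxy group, bound through its oxygen, in the phenoxy member. That group stands on neither atom that trades H5 and on no neighbour of one: C8 stands between C7 and C5, while C1 and N6 stand between C7 and C10.

Each product is a neutral open chain. C10 carries the former H5 and a double bond to N6, and the chain ends in the methylene carbon C5 on C8, which keeps its other methyl group.

Each structure is optimised at B3LYP-D3(BJ)/def2-SVP, and the harmonic frequencies are computed on it at the same level; gaps of 1.0 kcal/mol or less are left uncalled; for either member a barrier is the height above the reactant at its lowest located minimum; the numbers compared are barriers at B3LYP-D3(BJ)/def2-SVP in the gas phase; for the free energies every molecule counts as an ideal gas at 1 atm and 298.15 K. In electronic energy, the cyano member has a barrier of 12.1 kcal/mol and the phenoxy member one of 13.4 kcal/mol: the two lie 1.3 kcal/mol apart, and the cyano member has the lower barrier. For the cyano member the barrier in free energy is 11.6 kcal/mol, for the phenoxy member it is 13.4 kcal/mol; the gap is 1.8 kcal/mol, and the lower barrier is the cyano member's. With the change of the kind of energy the cyano member's barrier moves by -0.5 kcal/mol and the phenoxy member's by 0.0 kcal/mol; taken as the phenoxy member's barrier less the cyano member's, the gap is +1.3 kcal/mol in electronic energy and +1.8 kcal/mol in free energy, a move of 0.5 kcal/mol. With 162 pairs of 148 reactions of this class counted, by size, the median move is 0.7 kcal/mol for a barrier and 0.4 kcal/mol for a gap, and eight gaps of ten move by 0.8 kcal/mol or less; taken over the 55 pairs whose gap is called in electronic energy: the same order in free energy in 45, the other order in none, too close to call in 10; this pair is among those counted. Should a further pair of this class come up, the gap in free energy is estimated as the gap in electronic energy, plus or minus 0.8 kcal/mol in eight cases of ten; the barriers themselves move somewhat further: 0.7 kcal/mol in the median against 0.4 kcal/mol, less than twice as far; the 0.8 kcal/mol comes from the spread of the gaps' moves and says nothing of the error of the harmonic treatment. For this pair the gap's move is 0.5 kcal/mol: within the 0.8 kcal/mol that covers eight cases of ten; the pair's order holds: the cyano member has the lower barrier in electronic energy and in free energy.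

How often such an estimate holds was counted on some computed cases of the class; for further cases it may hold less often.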